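How high is the barrier for this tetrazole to give up its dinitrogen, you ask, when one saddle point seems to carry so many different numbers?

Start with the drawing: `C[n:9]1[n:2][n:8][c:3](-c2ccc(Oc3ccccc3)o2)[n:7]1>>C[N-:9][N+:7]#[C:3]c1ccc(Oc2ccccc2)o1.[N:2]#[N:8]`. A methyl group sits on N9, and a furan ring, itself carrying a phenoxy group, sits on C3. The five-membered ring holds four nitrogens and one carbon. C3 has N8 and N7 as its ring neighbours, and N9 has N2 and N7. As drawn, from left to right, this step is a loss of dinitrogen from a 2,5-disubstituted tetrazole to a nitrile imine. The bonds C3-N8 and N9-N2 break, N2 and N8 leave as dinitrogen, and N9, N7 and C3 remain as a chain.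

A forecaster who saw only these structures expected this ring to resist breaking up. It reasoned that the ring should lose its cyclic delocalization while both bonds stretch at once. The forecaster argued that the reward from dinitrogen would arrive only near the end of the path. It thought the furan ring should ease the climb slightly through conjugation with the forming dipole, and it judged the methyl group to be of small help. For the overall energy, the forecaster reasoned that dinitrogen should be a strong sink. It expected the costly dipole and the lost ring to outweigh that sink, with the products still above the reactant. It thought conjugation with the furan ring would soften that cost.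

Now to the energies of the calculation. What follows is electronic energy at ωB97M-V/def2-TZVP on geometries from B3LYP-D3(BJ)/def2-SVP in the gas phase wherever nothing else is named, with each barrier counted from the reactant at its lowest located minimum. The calculation finds a barrier of 51.1 kcal/mol in electronic energy above the reactant at its lowest located minimum at ωB97M-V/def2-TZVP//B3LYP-D3(BJ)/def2-SVP in the gas phase. The blind forecast of 41.0 kcal/mol for the barrier in electronic energy above the reactant at its lowest located minimum at ωB97M-V/def2-TZVP//B3LYP-D3(BJ)/def2-SVP in the gas phase came out 10.1 kcal/mol too low.

That figure is the bare electronic energy, so let us go through the other kinds in turn. With zero-point energy, the next figure is a barrier of 47.3 kcal/mol in electronic energy with zero-point energy above the reactant at its lowest located minimum at ωB97M-V/def2-TZVP//B3LYP-D3(BJ)/def2-SVP in the gas phase. Enthalpy comes next, with a barrier of 48.0 kcal/mol in enthalpy above the reactant at its lowest located minimum at ωB97M-V/def2-TZVP//B3LYP-D3(BJ)/def2-SVP in the gas phase. The step to free energy brings a barrier of 46.0 kcal/mol in free energy (harmonic, 1 atm) above the reactant at its lowest located minimum at ωB97M-V/def2-TZVP//B3LYP-D3(BJ)/def2-SVP in the gas phase.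

The treatment of low modes after Grimme places the entropy of each vibration between that of a harmonic oscillator and that of a free rotor, the closer to the rotor the softer the vibration, while zero-point energy and enthalpy stay harmonic. Treated this way, the saddle point stands at a barrier of 46.5 kcal/mol in free energy (low modes after Grimme, 1 atm) above the reactant at its lowest located minimum at ωB97M-V/def2-TZVP//B3LYP-D3(BJ)/def2-SVP in the gas phase. The standard state comes last, with a barrier of 46.0 kcal/mol in free energy (harmonic, 1 M) above the reactant at its lowest located minimum at ωB97M-V/def2-TZVP//B3LYP-D3(BJ)/def2-SVP in the gas phase, and beside it a barrier of 46.5 kcal/mol in free energy (low modes after Grimme, 1 M) above the reactant at its lowest located minimum at ωB97M-V/def2-TZVP//B3LYP-D3(BJ)/def2-SVP in the gas phase.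

Now keep the structures and change only the method. Keeping the structures of the saddle point and of the minima on both sides as B3LYP-D3(BJ)/def2-SVP gave them, the barrier in electronic energy above the reactant at its lowest located minimum in the gas phase is 43.5 kcal/mol at B3LYP-D3(BJ)/def2-SVP, 41.9 kcal/mol at B3LYP/6-31G(d), 50.5 kcal/mol at M06-2X/def2-TZVP and 51.1 kcal/mol at ωB97M-V/def2-TZVP. In electronic energy in the gas phase, the change from B3LYP-D3(BJ)/def2-SVP to B3LYP/6-31G(d)//B3LYP-D3(BJ)/def2-SVP lowers the barrier, counted from the reactant at its lowest located minimum, by 1.6 kcal/mol. In electronic energy in the gas phase, the change from B3LYP-D3(BJ)/def2-SVP to M06-2X/def2-TZVP//B3LYP-D3(BJ)/def2-SVP raises the barrier, counted from the reactant at its lowest located minimum, by 7.0 kcal/mol.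

Finally, surround the molecule with a continuum. Going from the gas phase to a conductor-like polarizable continuum model of toluene at B3LYP-D3(BJ)/def2-SVP, in electronic energy, raises the barrier, counted from the reactant at its lowest located minimum, by 1.9 kcal/mol. Going from the gas phase to the SMD (solvation model based on density) continuum model of toluene at B3LYP-D3(BJ)/def2-SVP, in electronic energy, raises the barrier, counted from the reactant at its lowest located minimum, by 2.7 kcal/mol. Going from the gas phase to a conductor-like polarizable continuum model of acetonitrile at B3LYP-D3(BJ)/def2-SVP, in electronic energy, raises the barrier, counted from the reactant at its lowest located minimum, by 3.4 kcal/mol. Going from the gas phase to the SMD (solvation model based on density) continuum model of acetonitrile at B3LYP-D3(BJ)/def2-SVP, in electronic energy, raises the barrier, counted from the reactant at its lowest located minimum, by 4.4 kcal/mol.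

Where does the step lead? The path shows a 21.0 kcal/mol reaction energy in electronic energy between the minima at the two ends of the path at B3LYP-D3(BJ)/def2-SVP in the gas phase. The calculation also has a 23.2 kcal/mol reaction energy in electronic energy between the minima at the two ends of the path at ωB97M-V/def2-TZVP//B3LYP-D3(BJ)/def2-SVP in the gas phase. The products show a 24.6 kcal/mol reaction energy in electronic energy between the separate, relaxed molecules of the two sides at ωB97M-V/def2-TZVP//B3LYP-D3(BJ)/def2-SVP in the gas phase. The blind forecast of 16.0 kcal/mol for the reaction energy in electronic energy between the separate, relaxed molecules of the two sides at ωB97M-V/def2-TZVP//B3LYP-D3(BJ)/def2-SVP in the gas phase came out 8.6 kcal/mol too low.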